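`COC(=O)[C:4]1=[CH:2][C@@H:8]2[C@H](C)[C@H](SC)[C@H:7]1[O:1][C:3]2=O`

The ester group sits on C4, and C4 is doubly bonded to C2 in the reactant `COC(=O)[C:4]1=[CH:2][C@@H:8]2[C@H](C)[C@H](SC)[C@H:7]1[O:1][C:3]2=O`. C7 stands next to C4 and carries the ring oxygen O1. C8 stands next to C2 and carries the carbonyl carbon C3, which is bonded to O1, so O1 and C3 bridge C7 and C8. The methyl group sits on the ring carbon next to C8, and the methylthio group sits on the ring carbon next to C7. The carbocycle of the reactant has six ring atoms. The whole change as drawn is `COC(=O)[C:4]1=[CH:2][C@@H:8]2[C@H](C)[C@H](SC)[C@H:7]1[O:1][C:3]2=O>>COC(=O)[C:4]1=[CH:7][C@@H](SC)[C@@H](C)[CH:8]=[CH:2]1.O=[C:3]=[O:1]`.

The step drawn here, read from left to right, is a retro-Diels-Alder loss of carbon dioxide from the bicyclic adduct of a 2-pyrone and an alkene.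

Two bonds break, C8-C3 and C7-O1. In the drawn products C4-C7 and C8-C2 rise to a double bond, O1-C3 rises to a double bond in carbon dioxide, and C2-C4 drops to a single bond. For the discussion below, charges are IAO charges and bond orders are Wiberg bond orders in the IAO basis.

From these structures the forecaster expected a cycloreversion running in a single stage, with both bonds lengthening within it. It reasoned that C7-O1 was the weaker and more polarized bond, and, mistakenly, that the ester group should stabilize positive character developing at the carbon end of that bond; the ester in fact withdraws electrons and would destabilize such a charge. The forecaster judged C8-C3 to be stronger and less polarized, and it expected that bond to trail C7-O1. The forecaster reasoned that conjugation of the new diene with the ester group should lower the barrier. The forecaster expected the transition state to be central, since both breaking bonds would have to stretch and the ring would have to flatten toward the diene.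

On the energies discussed from here on, unless something else is named, an energy here is an electronic energy at B3LYP-D3(BJ)/def2-SVP in the gas phase, and a barrier is counted from the minimum at the reactant end of the path.

How many stages does the path have? The blind forecast that the path would run in one stage holds: the path has a single stage.

The atoms to look at are C7, O1, C8 and C3. At 50% of the stretch of the path in which the bonds change the electronic energy at B3LYP-D3(BJ)/def2-SVP in the gas phase is 30.5 kcal/mol above the minimum at the reactant end of the path, with C8-C3 at 1.79 Å (bond order 0.59), C7-O1 at 2.16 Å (0.28).

Where does the transition state lie? The transition state lies at 51% of the stretch of the path in which the bonds change. The blind forecast that the transition state would be central holds: judged by how far the bond changes have come at the transition state, 55% on average (under 40% early, over 60% late), the transition state is central; the per cent of the stretch says where it lies on the way, which is another measure.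

How high is the climb to that saddle point? The calculation places it at a barrier of 37.3 kcal/mol in electronic energy above the minimum at the reactant end of the path at ωB97M-V/def2-TZVP//B3LYP-D3(BJ)/def2-SVP in the gas phase. The geometry's own level has a barrier of 30.4 kcal/mol in electronic energy above the minimum at the reactant end of the path at B3LYP-D3(BJ)/def2-SVP in the gas phase. The blind forecast of 29.0 kcal/mol for the barrier in electronic energy above the minimum at the reactant end of the path at B3LYP-D3(BJ)/def2-SVP in the gas phase came out 1.4 kcal/mol too low, which counts as a hit.

Do C7-O1 and C8-C3 change together or one after the other? C7-O1 reaches half of its change at 38% of the stretch of the path in which the bonds change, and C8-C3 reaches half of its change at 58% of that stretch. At the transition state, C8-C3 is less advanced than C7-O1. The sequence: the blind forecast that C7-O1 would change before C8-C3 along the path holds: along the path C7-O1 changes before C8-C3.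

The same two bonds, C8-C3 and C7-O1, remain the ones to read on the descent. At 96% of the stretch of the path in which the bonds change the electronic energy at B3LYP-D3(BJ)/def2-SVP in the gas phase is 13.0 kcal/mol above the minimum at the reactant end of the path, with C8-C3 at 2.37 Å (bond order 0.09), C7-O1 at 2.44 Å (0.03). At 96% of that stretch the path is not yet at its end: the energy there lies 25.8 kcal/mol above the minimum at the product end of the path. The calculation gives a -12.8 kcal/mol reaction energy in electronic energy between the minima at the two ends of the path at B3LYP-D3(BJ)/def2-SVP in the gas phase.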